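Start with the labelled reaction: `C[C:8](=[O:3])[O:5][C@@H:2](C=O)[CH2:1]c1ccco1>>C[C:8]([OH:3])=[O:5].O=C/[CH:2]=[CH:1]\c1ccco1`. On C2 sit the ester oxygen O5 and an aldehyde group. On the neighbouring carbon C1 sit the furan ring and the hydrogen H1. O5 is joined to C8, which also bears a methyl group and the carbonyl oxygen O3.

Which bonds must change? H1-O3 forms, H1-C1 breaks and C2-O5 breaks. In the same step, C1-C2 rises to a double bond, O5-C8 rises to a double bond and C8-O3 drops to a single bond. The reacting atoms H1, C1, C2, O5, C8 and O3 form a ring of six atoms at the transition state.

As drawn, from left to right, this step is an ester pyrolysis (syn elimination of an acid from a carboxylic or carbonic ester).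

How high is the saddle point of this step? Which kind of energy does the answer name, and where does the count begin? Here the level is ωB97M-V/def2-TZVP//B3LYP-D3(BJ)/def2-SVP in the gas phase, energies are told in electronic energy and a barrier is measured from the reactant at its lowest located minimum, save where something else is named. The calculation finds a barrier that comes to 54.1 kcal/mol above the reactant at its lowest located minimum, in electronic energy at ωB97M-V/def2-TZVP//B3LYP-D3(BJ)/def2-SVP in the gas phase.

What happens when the bare electronic energy gives way to other kinds of energy? With the vibrations' zero-point energy included, the figure is a barrier that comes to 49.6 kcal/mol above the reactant at its lowest located minimum, in electronic energy with zero-point energy at ωB97M-V/def2-TZVP//B3LYP-D3(BJ)/def2-SVP in the gas phase. The next kind brings a barrier that comes to 49.7 kcal/mol above the reactant at its lowest located minimum, in enthalpy at ωB97M-V/def2-TZVP//B3LYP-D3(BJ)/def2-SVP in the gas phase. Harmonic free energy brings a barrier that comes to 49.1 kcal/mol above the reactant at its lowest located minimum, in free energy (harmonic, 1 atm) at ωB97M-V/def2-TZVP//B3LYP-D3(BJ)/def2-SVP in the gas phase. At B3LYP-D3(BJ)/def2-SVP in the gas phase, free energy (harmonic, 1 atm) in place of electronic energy lowers the barrier, counted from the reactant at its lowest located minimum, by 5.0 kcal/mol.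

How are the soft vibrations handled? The treatment of low modes after Grimme places the entropy of each vibration between that of a harmonic oscillator and that of a free rotor, closer to the rotor the softer the vibration, and it leaves zero-point energy and enthalpy harmonic. This treatment yields a barrier that comes to 49.5 kcal/mol above the reactant at its lowest located minimum, in free energy (low modes after Grimme, 1 atm) at ωB97M-V/def2-TZVP//B3LYP-D3(BJ)/def2-SVP in the gas phase.

What does the standard state do? On the molar standard state, the harmonic treatment yields a barrier that comes to 49.1 kcal/mol above the reactant at its lowest located minimum, in free energy (harmonic, 1 M) at ωB97M-V/def2-TZVP//B3LYP-D3(BJ)/def2-SVP in the gas phase. The low-mode treatment on that same state yields a barrier that comes to 49.5 kcal/mol above the reactant at its lowest located minimum, in free energy (low modes after Grimme, 1 M) at ωB97M-V/def2-TZVP//B3LYP-D3(BJ)/def2-SVP in the gas phase.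

From where is the climb counted? The path has a reactant end of its own, and the minimum there is a second starting point. From that minimum the calculation reaches a barrier that comes to 49.6 kcal/mol above the minimum at the reactant end of the path, in electronic energy at ωB97M-V/def2-TZVP//B3LYP-D3(BJ)/def2-SVP in the gas phase.

Where does the step lead? The products are `CC(=O)O` and `O=C/[CH:2]=[CH:1]\c1ccco1`, and in the second of these C1 and C2 are the two carbons of the new double bond, one bearing the furan ring and the other the aldehyde group.

The step shows a -1.3 kcal/mol reaction energy between the minima at the two ends of the path, in electronic energy at B3LYP-D3(BJ)/def2-SVP in the gas phase.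

The step carries a 3.9 kcal/mol reaction energy between the minima at the two ends of the path, in electronic energy at ωB97M-V/def2-TZVP//B3LYP-D3(BJ)/def2-SVP in the gas phase.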